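Start with the groups you can read off the left-hand side, an ethoxyphenyl group on one ring carbon and two adjacent carbonyl groups in the ring: `CCOc1ccc([C:6]2=[CH:1][C:9](=[O:5])[C:2](=[O:10])[O:7]2)cc1>>CCOc1ccc([C:6]([CH:1]=[C:9]=[O:5])=[O:7])cc1.[C-:2]#[O+:10]`. The step drawn here, read from left to right, is a loss of carbon monoxide from a furan-2,3-dione to an alpha-oxoketene.

What do you have in the reactant? You have a five-membered ring of C6, C1, C9, C2 and O7, with O7 as its one oxygen. C6 carries the aryl group, whose ethoxy group stands para to C6, and a double bond joins C6 to C1. C1 bears one hydrogen. C9 is a ketone carbon carrying O5. C2 carries O10 and is also bonded to O7: this is the ester carbonyl of the ring.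

Which bonds must go? Two of them: O7-C2 breaks, and C2-C9 breaks. Both belong to C2, and that atom ends up bonded to O10 alone. What does the drawing ask of that pair? C2-O10 rises to the triple bond of carbon monoxide.

And the other fragment? The ring has opened into a chain. O7-C6 rises to a double bond, and O7 is now a ketone oxygen on C6. C1-C6 drops to a single bond. C9-C1 rises to a double bond, and C9 now has double bonds on both sides, to C1 and to O5: that is the ketene end of the chain.

The level is B3LYP-D3(BJ)/def2-SVP throughout, and the kind of energy is electronic; a solvent model enters by single points alone, on the geometries optimised in the gas phase; a barrier is counted from the reactant at its lowest located minimum. For this step the calculation gives a barrier of 29.3 kcal/mol in the gas phase and of 31.3 kcal/mol in a conductor-like polarizable continuum model of toluene; that makes a shift of +2.0 kcal/mol. With 368 steps of this class counted, a median shift of +1.7 kcal/mol is found, and a span of +0.9 kcal/mol to +2.0 kcal/mol for eight of ten; this step is one of the counted; it lies at the upper edge of that span. Turning to a further step of this class, the estimate of the barrier in the conductor-like model of toluene is the value in the gas phase plus 1.7 kcal/mol; the margin that goes with the estimate is 0.8 kcal/mol, the farthest that the span runs from its median; the margin is as wide as the shift scatters in the class and says nothing of a model's accuracy. Carried out on this step, the rule gives 29.3 kcal/mol plus 1.7 kcal/mol, that is 31.0 kcal/mol; the barrier computed in the conductor-like model of toluene is 31.3 kcal/mol, so that 0.3 kcal/mol lies between the two, inside the margin; without the 1.7 kcal/mol of the rule the gap is 2.0 kcal/mol.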